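`C[C:5](=[CH:2]/O)/[C:3](O)=[CH:9]\C`

Note to self: the ring of reacting atoms at the saddle point holds four carbons, C2, C5, C3 and C9. The step as drawn: `C[C:5](=[CH:2]/O)/[C:3](O)=[CH:9]\C>>C[C:5]1=[C:3](O)[C@H:9](C)[C@H:2]1O`. A class here gathers steps in which the same bonds change; in this step a carbon-carbon bond forms, a carbon-carbon single bond becomes a double bond and two carbon-carbon double bonds become single bonds; its fellow members are steps that start from one molecule, from a public data set, recomputed here. In the steps of one class the same bonds change and the same ones share an atom; the members have at most 10 non-hydrogen atoms. The reactant is an open chain of four carbons, a diene with its double bonds at C5-C2 and C3-C9, joined through the single bond C3-C5. C2, one end of the chain, carries a hydroxyl group and one hydrogen. C5, next along, carries a methyl group. C3 carries a hydroxyl group, and C9, the other end, carries a methyl group and one hydrogen. Both hydroxyl groups stand on double-bond carbons. C2 and C9 have no bond to each other in the reactant. Now the changes: C2-C9 forms between the two chain ends, C3-C9 drops to a single bond, C5-C2 drops to a single bond, and C3-C5 rises to a double bond. The product is a cyclobutene, its new ring of four carbons closed by C2-C9. C2 and C9 are now stereocentres, C2 bearing hydroxyl and hydrogen, C9 bearing methyl and hydrogen, and the double-bond carbons C3 and C5 bear hydroxyl and methyl. In this class one molecule passes through the saddle point; level, geometries and harmonic frequencies: B3LYP-D3(BJ)/def2-SVP, gas phase; both barriers count from the minimum at the reactant end of the path. Zero-point energy is what a molecule's vibrations keep at absolute zero; a barrier takes in its change from starting point to saddle point. This step's barrier goes from 50.3 kcal/mol in electronic energy to 49.0 kcal/mol with zero-point energy: by -1.3 kcal/mol. 344 steps of the class are counted: their median correction is -1.3 kcal/mol, and four of five run from -1.8 kcal/mol to -0.8 kcal/mol; this step's correction lies inside that range. Taking 1.3 kcal/mol off the electronic barrier of each of these steps gave the one with zero-point energy to within 0.5 kcal/mol in at least four cases in five: the margin to keep. Here: 50.3 kcal/mol less 1.3 kcal/mol leaves 49.0 kcal/mol, against 49.0 kcal/mol computed: 0.0 kcal/mol apart, inside the margin.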